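In the six-membered ring of `O=[S@@:5]1[CH2:1][C:8](c2ccccc2F)=[CH:6][CH2:7][O:2]1`, an ortho-fluorophenyl group sits on C8, and a doubly bonded exocyclic oxygen sits on S5, the sulfur that also holds O2 and the methylene carbon C1. The step as drawn is `O=[S@@:5]1[CH2:1][C:8](c2ccccc2F)=[CH:6][CH2:7][O:2]1>>O=[S:5]=[O:2].Fc1ccccc1[C:8](=[CH2:1])[CH:6]=[CH2:7]`. The step drawn here, read from left to right, is a retro-hetero-Diels-Alder loss of sulfur dioxide from a sultine to a diene. The left side is one molecule, the sultine: C8 has a double bond to C6, which bears one hydrogen, and C7, a methylene carbon as well, links C6 to O2. S5 is a stereocentre in this drawing. The right side is two molecules: sulfur dioxide, made of S5, O2 and the exocyclic oxygen, and the diene, a chain of four carbons, C1, C8, C6, C7, with the aryl group on the inner carbon C8. C1-S5 breaks, and C7-O2 breaks. Both ends of the chain thereby lose their bonds to the heteroatoms of the ring. C1-C8 rises to a double bond, and C6-C7 rises to a double bond. C8-C6 drops to a single bond. O2-S5 rises to a double bond, and S5 ends up bonded to two oxygens and to carbon nowhere. Electronic energies in the gas phase are used throughout; the two levels differ in how the energy is computed, not in the structures: the geometries are those of B3LYP-D3(BJ)/def2-SVP; a reaction energy is the difference between the separate, relaxed molecules of the two sides. This step's reaction energy reads 17.2 kcal/mol at B3LYP-D3(BJ)/def2-SVP and 10.7 kcal/mol at ωB97M-V/def2-TZVP; that is a shift of -6.5 kcal/mol. Over 326 counted steps of this class, the same change of level shifts the reaction energy by -5.8 kcal/mol in the median, by -6.9 kcal/mol to -4.1 kcal/mol in eight of ten; this step is among those counted and lies inside that span. For a further step in this class, the reaction energy at ωB97M-V/def2-TZVP is estimated as the one at B3LYP-D3(BJ)/def2-SVP less 5.8 kcal/mol, give or take 1.7 kcal/mol, that span's farthest reach from its median; what the margin covers is the shift's spread among the counted steps, not the error of either level. This step by the rule: 17.2 kcal/mol less 5.8 kcal/mol comes to 11.4 kcal/mol; the value computed at ωB97M-V/def2-TZVP is 10.7 kcal/mol, 0.7 kcal/mol away, inside the margin.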